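Start with what you can read off the drawing, and ask what sits on and next to the reacting atoms: `C/[N:2]=[CH:1]/[CH:5]=[CH:4]\[O:7][C:3](=O)c1ccc([N+](=O)[O-])cc1>>C[N:2](/[CH:1]=[CH:5]\[CH:4]=[O:7])[C:3](=O)c1ccc([N+](=O)[O-])cc1`. As drawn, from left to right, this step is a 1,5-shift of an acyl group from oxygen to nitrogen.

What is the reactant? You have an imine at one end of the molecule and an enol ester at the other. N2 carries a methyl group and is double-bonded to C1, which holds one hydrogen. A single bond joins C1 to C5, and C5 is double-bonded to C4; each of these two carbons has one hydrogen of its own. C4 is bonded to O7, and O7 to the acyl carbon C3. What does C3 bear? It bears a carbonyl oxygen and a benzene ring, and that ring has a nitro group para to C3.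

And the product? It is an amide at N2 and an aldehyde at C4, with a carbon-carbon double bond between them. N2 now holds the methyl group, C1 and C3, and O7 is the aldehyde oxygen.

Which bonds change? C3 passes from O7 to N2: N2-C3 forms and O7-C3 breaks. N2-C1 drops to a single bond, C1-C5 rises to a double bond, C5-C4 drops to a single bond, and C4-O7 rises to a double bond.

The level is B3LYP-D3(BJ)/def2-SVP throughout, and the kind of energy is electronic; no structure was relaxed in a solvent model: each such model acts on the gas-phase geometries as they are; barriers are heights above the reactant at its lowest located minimum. This step's barrier stands at 11.0 kcal/mol in the gas phase and at 8.5 kcal/mol in a conductor-like polarizable continuum model of acetonitrile, and the shift is -2.5 kcal/mol. Taking the 155 counted steps of the class together, the shifts centre on a median of -1.8 kcal/mol, with eight of ten inside -2.9 kcal/mol to -0.5 kcal/mol; this step belongs to those counted and lies within that span. Should a further step of the class come up, the barrier in the gas phase less 1.8 kcal/mol serves as the estimate of the one in the conductor-like model of acetonitrile, plus or minus 1.3 kcal/mol (so far does the span reach from its median); the margin is as wide as the shift scatters in the class and says nothing of a model's accuracy; more than half of the median shift is margin here (1.3 kcal/mol of 1.8 kcal/mol): the direction carries to a further step, the size much less so. For the step at hand, 11.0 kcal/mol less 1.8 kcal/mol gives 9.2 kcal/mol, and the calculation in the conductor-like model of acetonitrile has 8.5 kcal/mol; the two lie 0.7 kcal/mol apart, inside the margin; without the 1.8 kcal/mol of the rule the gap is 2.5 kcal/mol.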